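`COC(=O)[C:4]1=[CH:6][C@@H:7]2[C@H](C)[C@@H](Br)[C@H:2]1[O:9][C:1]2=O`

A methyl ester group sits on C4 and a carbonyl oxygen on C1 in the step `COC(=O)[C:4]1=[CH:6][C@@H:7]2[C@H](C)[C@@H](Br)[C@H:2]1[O:9][C:1]2=O>>COC(=O)[C:4]1=[CH:2][C@H](Br)[C@@H](C)[CH:7]=[CH:6]1.O=[C:1]=[O:9]`. As drawn, from left to right, this step is a retro-Diels-Alder loss of carbon dioxide from the bicyclic adduct of a 2-pyrone and an alkene. The reactant `COC(=O)[C:4]1=[CH:6][C@H:7]2[C:1](=O)[O:9][C@@H:2]1[C@H](Br)[C@H]2C` is built on a six-membered carbocycle made of C2, C4, C6, C7 and two further carbons, one bearing a methyl group and one bearing a bromine atom. C4 and C6 share the double bond of this ring, and C6 carries a hydrogen. C2 and C7 are the bridgeheads, each with one hydrogen. A two-atom bridge of O9 and C1 spans them: O9 is bonded to C2, C1 is bonded to C7, and O9 and C1 are bonded to each other. C1 is the carbonyl carbon of this cyclic ester. The bromine-bearing carbon is the ring neighbour of C2, and the methyl-bearing carbon is the ring neighbour of C7. The right-hand side holds two molecules. One, `COC(=O)[C:4]1=[CH:2][C@H](Br)[C@@H](C)[CH:7]=[CH:6]1`, is a six-membered carbocycle with two carbon-carbon double bonds. The other, `O=[C:1]=[O:9]`, is carbon dioxide, with C1 at its centre and O9 as one of its two oxygens. Two bonds break: C7-C1 breaks and C2-O9 breaks. No bond forms between atoms that are unbonded in the reactant. C7-C6 rises to a double bond, C4-C2 rises to a double bond, and O9-C1 rises to a double bond. C6-C4 drops to a single bond. Both levels are run on one set of geometries, from B3LYP-D3(BJ)/def2-SVP; a reaction energy is the difference between the separate, relaxed molecules of the two sides; electronic energies in the gas phase are used throughout. This step's reaction energy reads -5.8 kcal/mol at B3LYP-D3(BJ)/def2-SVP and -12.3 kcal/mol at B3LYP-D3(BJ)/def2-TZVP; the shift is -6.5 kcal/mol. Within the class, over 384 counted steps, the shift has a median of -6.7 kcal/mol, eight of ten from -7.5 kcal/mol to -6.2 kcal/mol; among those counted, this step lies inside that span. On a further step of the class, take 6.7 kcal/mol off the value at B3LYP-D3(BJ)/def2-SVP, and the result estimates its reaction energy at B3LYP-D3(BJ)/def2-TZVP, with a margin of 0.8 kcal/mol, that span's farthest reach from its median; it is the shift's spread that the margin measures: how near either level comes to the true value is another matter. This step by the rule: -5.8 kcal/mol less 6.7 kcal/mol comes to -12.5 kcal/mol, against -12.3 kcal/mol at B3LYP-D3(BJ)/def2-TZVP, a gap of 0.2 kcal/mol, inside the margin. B3LYP-D3(BJ)/def2-TZVP puts this step's reaction energy too low: on the same geometries ωB97M-V/def2-TZVP gives -3.8 kcal/mol.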